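Which groups sit on the reacting atoms in `c1cncc(/[CH:7]=[CH:1]/[CH2:4][B:8]2OCCO2)c1>>c1cncc([C@@H:7]([CH:1]=[CH2:4])[B:8]2OCCO2)c1`? A pyridine ring stands on one end of a three-carbon chain, and a boron atom held in a second ring stands on the other end. As drawn, from left to right, this step is a 1,3-borotropic shift of an allylboron compound.

What is the reactant, atom by atom? C7 bears one hydrogen and the pyridine ring, joined through the ring carbon meta to the ring nitrogen. C7 is double-bonded to C1, which bears one hydrogen, and the pyridine ring and C4 are drawn trans across that double bond. C4 is a methylene carbon, singly bonded to C1 and to B8. The boron atom carries no formal charge, and both ring oxygens are bonded to it. Its ring has five members: boron, two oxygens and two methylene carbons.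

Which bonds change? B8-C7 forms and B8-C4 breaks, so the boron atom passes from C4 to C7, across C1. C4-C1 rises to a double bond, and C1-C7 drops to a single bond. No bond within either ring changes, and each carbon of the chain keeps its count of hydrogens. One molecule goes in and one comes out, with the same atoms.

What is new in the product `[CH2:4]=[CH:1][C@@H:7]([B:8]1OCCO1)c1cccnc1`? C7 now bears four different groups: hydrogen, the pyridine ring, B8 and C1. It is a stereocentre, drawn as one configuration. C1 and C4 form a vinyl group, with C4 as its methylene end.

Barriers from the reactant at its lowest located minimum, in electronic energy, in the gas phase, on geometries optimised at B3LYP-D3(BJ)/def2-SVP. 42.0 kcal/mol at B3LYP-D3(BJ)/def2-SVP, 40.5 kcal/mol at ωB97M-V/def2-TZVP: this step's barrier moves by -1.5 kcal/mol between the two. That move has a median of -1.6 kcal/mol in its class (131 steps computed alike) and runs from -2.9 kcal/mol to -0.5 kcal/mol in eight of ten: this step lies inside that span. Add the class's median to a barrier at B3LYP-D3(BJ)/def2-SVP: in eight of ten or more of these steps the sum lay within 1.3 kcal/mol of the barrier at ωB97M-V/def2-TZVP; on a next step of the class allow for as much. For this step too the sum came within the allowance: 40.4 kcal/mol, 0.1 kcal/mol from its barrier at ωB97M-V/def2-TZVP; taken as it is, the barrier at B3LYP-D3(BJ)/def2-SVP misses that at ωB97M-V/def2-TZVP by 1.5 kcal/mol; this step is itself among the 131 steps counted.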